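For the step `C[CH:1]=[O:9].N/[CH:4]=[CH:7]\O>>C[CH:1]1[O:9][CH:7](O)[CH:4]1N`, what barrier do two kinds of calculation give, and what allowance does that leave for a next step of its class?

As drawn, C1 of `C[CH:1]=[O:9]` carries a methyl group and one hydrogen beside its double bond to O9, and in `N/[CH:4]=[CH:7]\O` the two ends of the double bond each carry one hydrogen, with an amino group on C4 and a hydroxyl group on C7. A carbon-carbon bond forms, a carbon-oxygen bond forms, a carbon-carbon double bond becomes a single bond and a carbon-oxygen double bond becomes a single bond: this pattern the step shares with the other members of its class, steps that start from two molecules, all from a public data set, all recomputed alike. In the steps of one class the same bonds change and the same ones share an atom; the members have at most 10 non-hydrogen atoms.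

The first molecule is an aldehyde, and the second is an alkene with a heteroatom group on each carbon. The carbonyl carbon C1 forms a new bond to C4, the amino-bearing carbon. The carbonyl oxygen O9 forms a new bond to C7, the hydroxyl-bearing carbon. C7-C4 drops to a single bond, and C1-O9 drops to a single bond. At the saddle point the reacting atoms form a ring of four atoms. The product `C[CH:1]1[O:9][CH:7](O)[CH:4]1N` is an oxetane, new in it being the ring closed by the two new bonds; C7 now bears two oxygens, O9 and that of the hydroxyl group.

Gas phase, electronic energies, barriers from the separated molecules; the geometries come from B3LYP-D3(BJ)/def2-SVP. At B3LYP-D3(BJ)/def2-SVP this step's barrier is 46.7 kcal/mol, at ωB97M-V/def2-TZVP 46.5 kcal/mol: a move by -0.2 kcal/mol. Of its class 193 steps are computed alike: for them that move has a median of +1.0 kcal/mol, and eight of ten lie between -0.5 kcal/mol and +3.1 kcal/mol: this step lies inside that span. A median move of +1.0 kcal/mol is less than the scatter around it: the allowance counts for more than the median; take the barrier at B3LYP-D3(BJ)/def2-SVP of a next step computed alike and add the median of its class; the barrier at ωB97M-V/def2-TZVP should lie within 2.1 kcal/mol of that: of the steps counted, eight of ten or more bear that out. With nothing added this step's barriers at B3LYP-D3(BJ)/def2-SVP and at ωB97M-V/def2-TZVP lie 0.2 kcal/mol apart; the sum with the median, 47.7 kcal/mol, is 1.2 kcal/mol off, within the allowance; for this one step adding the median widens the miss. The 193 steps counted include this step.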